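`c1ccc([CH:9]=[N+:1]=[N-:5])cc1.FC(F)[C:4]#[CH:8]>>FC(F)[C:4]1=[CH:8][N:5]=[N:1][C@H:9]1c1ccccc1`

`c1ccc([CH:9]=[N+:1]=[N-:5])cc1.N#CC[C:4]#[CH:8]>>N#CC[C:4]1=[CH:8][N:5]=[N:1][C@H:9]1c1ccccc1`

As drawn, from left to right, either reaction is a 1,3-dipolar cycloaddition of a diazo compound to an alkyne.

Common to both reactions is the diazo compound: C9 carries a phenyl ring and one hydrogen and is joined to N1, the central nitrogen, which is joined in turn to the terminal nitrogen N5. As drawn, N1 bears a positive formal charge and N5 a negative one. Also common to both is a terminal alkyne, with the triple bond C4-C8 and one hydrogen on C8. Two bonds form, C9-C4 and N5-C8, and no bond breaks as drawn. C9-N1 drops to a single bond, and C4-C8 goes from a triple bond to a double bond. The one group that is changed sits on C4, an atom that gains a bond. In the difluoromethyl member, C4 carries a carbon with two fluorines and one hydrogen. In the cyanomethyl member, C4 carries a methylene carbon, and the cyano group is attached to that methylene carbon. Each product is a five-membered ring of C4, C8, N5, N1 and C9, with double bonds at C4-C8 and N5-N1. In each product C9 is a stereocentre bearing the phenyl ring and one hydrogen, and the changed group stands on C4, outside the ring.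

The geometries come from B3LYP-D3(BJ)/def2-SVP for both levels; the barriers are given in electronic energy, in the gas phase; either member's barrier starts from the separated molecules; a gap is called only where it is larger than 1.0 kcal/mol.

For the difluoromethyl member the barrier at M06-2X/def2-TZVP is 12.7 kcal/mol, for the cyanomethyl member it is 14.3 kcal/mol; between the two lies a gap of 1.6 kcal/mol, the difluoromethyl member being the lower.

At ωB97M-V/def2-TZVP one finds a barrier of 11.0 kcal/mol for the difluoromethyl member and of 12.5 kcal/mol for the cyanomethyl member: the difluoromethyl member has the lower barrier, by 1.5 kcal/mol.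

Going from M06-2X/def2-TZVP to ωB97M-V/def2-TZVP, the barrier of the difluoromethyl member moves by -1.7 kcal/mol, that of the cyanomethyl member by -1.8 kcal/mol; the cyanomethyl member's barrier less the difluoromethyl member's makes a gap of +1.6 kcal/mol before the change and of +1.5 kcal/mol after, a move of 0.1 kcal/mol.

For the 329 pairs counted in this class, which 315 reactions make up, a gap moves by 0.2 kcal/mol in the median where a barrier moves by 1.7 kcal/mol (sizes alone), and by 0.5 kcal/mol or less in eight pairs of ten; counted over the 252 pairs whose gap is called at M06-2X/def2-TZVP: the same order at ωB97M-V/def2-TZVP in 239, the other order in none, too close to call in 13; this pair is one of those counted.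

When a further pair of the class is taken up, what the gap is at M06-2X/def2-TZVP serves as the estimate at ωB97M-V/def2-TZVP, and eight of ten stay within 0.5 kcal/mol of that; against a gap's 0.2 kcal/mol, a barrier's own median move is 1.7 kcal/mol: twice as much or more; none of these numbers says how accurate either level is.

Worked on this pair: a move of 0.1 kcal/mol, within the allowance of 0.5 kcal/mol; the order of the two holds, with the difluoromethyl member the lower at M06-2X/def2-TZVP as at ωB97M-V/def2-TZVP.

How often such an estimate holds was counted on some computed cases of the class; for further cases it may hold less often.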